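`CO[B:7](OC)[CH2:6][C:3]#[C:9]C(F)(F)F.[CH2:8]=[O:4]>>CO[B:7](OC)[O:4][CH2:8][C:9](C(F)(F)F)=[C:3]=[CH2:6]`

`CO[B:7](OC)[CH2:6][C:3]#[C:9]C(F)(F)F.C[CH:8]=[O:4]>>CO[B:7](OC)[O:4][C@@H:8](C)[C:9](C(F)(F)F)=[C:3]=[CH2:6]`

One class holds both reactions shown: taken from left to right as drawn, either one is a propargylboration of an aldehyde, in which the far end of the triple bond takes the carbonyl carbon over a ring of six.

Same in the hydrogen member and the methyl member: the boron compound on the left-hand side. B7 carries two methoxy groups and the methylene carbon C6; C6 is bonded to C3, C3 is triple-bonded to C9, and C9 carries the trifluoromethyl group. Its partner on that side is an aldehyde, with a double bond between C8 and O4. The right-hand side of each reaction is one molecule, which holds all the atoms of both left-hand molecules.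

Bond changes, one list for both reactions. New on the right: C9-C8 and B7-O4. Gone from the right: C6-B7. B7 there has three oxygens on it and no carbon. C3-C6 rises to a double bond. C9-C3 drops to a double bond, which leaves C9, C3 and C6 as a chain of two adjacent double bonds. O4-C8 drops to a single bond, and O4 now links C8 to B7.

The one changed group sits on C8: a hydrogen in the hydrogen member, a methyl in the methyl member. On the left-hand side it is attached directly to the carbonyl carbon, an atom whose bonds change. On the right-hand side it is on that same atom, now bonded to O4 and C9. The group's own bonds are drawn alike on both sides.

Neither the level nor the medium changes: each number is a reaction energy at B3LYP-D3(BJ)/def2-SVP in the gas phase; two reaction energies within 1.0 kcal/mol of each other are too close to call; otherwise the more negative one is named as the lower; a reaction energy is, for both members, the difference between the separate, relaxed molecules of the two sides, left-hand side subtracted from right-hand side; the same structures, optimised at B3LYP-D3(BJ)/def2-SVP, are used for both kinds of energy, and the harmonic frequencies come from that level; free energy is meant at 298.15 K, with each molecule as an ideal gas at 1 atm; two molecules end as one in both reactions: translation and rotation are given up for vibration, a loss of entropy that the free energy counts and the electronic energy does not.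

For the reaction energy in electronic energy the calculation returns -55.1 kcal/mol for the hydrogen member and -50.3 kcal/mol for the methyl member; the two differ by 4.8 kcal/mol, with the hydrogen member the lower.

Taken in free energy, the reaction energy is -40.4 kcal/mol in the hydrogen member's case and -33.6 kcal/mol in the methyl member's: the hydrogen member is lower in reaction energy by 6.8 kcal/mol.

The difference, the methyl member's reaction energy less the hydrogen member's, is itself a reaction energy: that of a formal exchange, the methyl member's reaction run forwards and the hydrogen member's run backwards.

From electronic energy to free energy, +14.7 kcal/mol is the shift of the hydrogen member's reaction energy and +16.7 kcal/mol that of the methyl member's; that takes the difference from +4.8 kcal/mol to +6.8 kcal/mol: a change of 2.0 kcal/mol.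

From 41 reactions of this class 37 pairs were formed and counted: by size, reaction energies shift by 16.4 kcal/mol in the median and differences change by 1.0 kcal/mol; eight in ten differences change by no more than 1.3 kcal/mol; 26 pairs can be ranked in electronic energy, and in free energy the ranking is unchanged in 23, reversed in none and lost, as too close, in 3; the pairs counted for the class include this pair.

Looking ahead to the next pair of this class, the difference in electronic energy serves as the estimate in free energy, to within 1.3 kcal/mol eight times out of ten; the lower member stays the lower in 23 of 26 pairs that can be ranked; for a single reaction energy the median shift is 16.4 kcal/mol: at least twice a difference's 1.0 kcal/mol; the accuracy of the harmonic treatment is not what these counts test.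

This pair: a change of 2.0 kcal/mol in the difference, outside the 1.3 kcal/mol that covers eight pairs in ten; the ranking is the same both times: the hydrogen member lies lower in electronic energy and in free energy.

How often such an estimate holds was counted on some computed cases of the class; for further cases it may hold less often.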